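On seeing `[C-:8]#[N+:5][CH:6]([CH3:3])C(C)=O` beside `CC(=O)[CH:6]1[N:5]=[C:8]1[CH3:3]`, the forecaster thought of a methyl shift joined to a ring closure in a single transition state. As drawn, C6 carries the acetyl group, the methyl carbon C3 and the isocyano nitrogen N5, and N5 is tied to the terminal carbon C8. In the product C3 stands on C8, and C6, C8 and N5 make up a three-membered ring with a double bond between C8 and N5.

Which bonds have to change? C6-C3 breaks, C3-C8 forms, and C6-C8 forms. N5 stays attached to C6 and to C8 on both sides of the arrow.

How high would the climb be? The forecaster reasoned that a carbon-carbon single bond must be given up and that the methyl group must pass through a bridging position with poor overlap. It thought the small ring with its internal double bond would be costly to build. The forecaster judged that the carbene-like character of C8 and the acetyl group on C6 could help, but it expected neither to make up for these costs. A demanding barrier was therefore expected.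

Where would the transition state lie? The forecaster assumed that the reaction would cost energy or come out close to even. The forecaster inferred from this that the saddle point should be late.

And the methyl carbon? The forecaster pictured C3 roughly midway between its old and its new partner. It expected the old bond to C6 to be stretched already, and it expected the new bond to C8 to be the longer of the two.

Now the optimised saddle point, whose reacting atoms C6, C8 and C3 form a ring of three atoms. It has a single imaginary frequency of 617i cm-1. For the departing methyl group the structure shows a C6-C3 distance of 2.10 Å at the transition state, against a C6-C3 distance of 1.53 Å at the reactant end of the path. The blind forecast of 1.95 Å for C6-C3 at the transition state is 0.15 Å shorter than the calculated value and counts as a hit.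

The bond to the new partner comes next, and the geometry has a C3-C8 distance of 1.83 Å, where the ring product ends with a C3-C8 distance of 1.48 Å at the product end of the path. On this distance, the blind forecast of 2.05 Å for C3-C8 at the transition state is 0.22 Å longer than the calculated value. The guess that the new bond to C8 would be longer than the old bond to C6 does not hold: at the transition state it is the shorter. The closing edge of the ring shows a C6-C8 distance of 1.78 Å.

How far have the bonds come? A convention is needed here: the bond orders are of Wiberg's kind, in the IAO basis and the charges are IAO charges, at B3LYP-D3(BJ)/def2-SVP. By that count, C6-C3 has covered 68% of the way to its product bond order at the transition state, and C3-C8 has covered 55% of the way to its product bond order. For the ring edge, C6-C8 has covered 57% of the way to its product bond order. On average the three forming and breaking bonds stand at 60% of their change in bond order. As to the position of the saddle point, the blind forecast that the transition state would be late holds: the transition state is late.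

What remains is the height. A note on the energies: what follows is electronic energy at ωB97M-V/def2-TZVP on geometries from B3LYP-D3(BJ)/def2-SVP in the gas phase wherever nothing else is named, with each barrier counted from the minimum at the reactant end of the path. The product side lies at an 11.6 kcal/mol reaction energy in electronic energy between the minima at the two ends of the path at ωB97M-V/def2-TZVP//B3LYP-D3(BJ)/def2-SVP in the gas phase. The climb itself comes out as a barrier of 83.7 kcal/mol in electronic energy above the minimum at the reactant end of the path at ωB97M-V/def2-TZVP//B3LYP-D3(BJ)/def2-SVP in the gas phase. Concerning the height, the blind forecast of 62.0 kcal/mol for the barrier in electronic energy above the minimum at the reactant end of the path at ωB97M-V/def2-TZVP//B3LYP-D3(BJ)/def2-SVP in the gas phase lies 21.7 kcal/mol under the calculated value.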